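The forecaster saw two structures and the list of bonds that change, and no number of the calculation. The reaction as drawn is `C[N:7]1C[CH:2]([OH:1])[CH2:6]1>>C[N:7]1C[C@H:2]1[CH2:6][OH:1]`. The reactant has a four-membered ring of N7, C2, C6 and one unlabelled carbon, with a methyl group on N7 and the hydroxyl oxygen O1 on C2. The product has a three-membered ring of N7, C2 and that same carbon, and C6 stands outside this ring, carrying O1. C2-O1 and N7-C6 break; N7-C2 and C6-O1 form.

What should the saddle point look like? The forecaster pictured O1 and N7 trading places across C2 and C6 in one motion. It reasoned that both atoms would bridge the two carbons at the transition state. With both atoms midway, the transition state should be central on the path.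

How long should the two new contacts be? The forecaster expected the forming carbon-oxygen distance to be a bit longer than a normal single bond. It expected the forming nitrogen-carbon distance to be somewhat longer still, since nitrogen would be the larger partner moving across the same pair of carbons.

What of the barrier? The forecaster reasoned that lone pairs on both bridging atoms should help through three-centre bonding, while two bonds breaking and two forming at one moment should work against the motion.

The calculation locates a saddle point with a single imaginary frequency of 783i cm-1. Take the new bond from nitrogen to C2. The optimised structures have N7-C2 measuring 1.45 Å at the product end of the path and N7-C2 measuring 2.00 Å at the transition state. The forecast of 2.00 Å for N7-C2 is exactly the calculated value and counts as a hit.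

Next comes the new bond from oxygen to C6, with C6-O1 measuring 1.41 Å at the product end of the path and C6-O1 measuring 2.01 Å at the transition state. The forecast of 1.95 Å for C6-O1 is 0.06 Å shorter than the calculated value and counts as a hit.

The two breaking bonds come next. The bond from C2 to oxygen runs from C2-O1 measuring 1.40 Å at the reactant end of the path to C2-O1 measuring 1.85 Å at the transition state. The ring bond from nitrogen to C6 runs from N7-C6 measuring 1.47 Å at the reactant end of the path to N7-C6 measuring 2.29 Å at the transition state.

How far has each bond come at the saddle point? Here the charges are IAO charges and the bond orders are of Wiberg's kind, in the IAO basis, at B3LYP-D3(BJ)/def2-SVP. The forming pair carries a bond order of 0.31 for N7-C2 at the transition state and a bond order of 0.39 for C6-O1. N7-C2 stands at 31% of its change in bond order, and C6-O1 stands at 38% of its change in bond order. C2-O1 stands at 58% of its change in bond order, and N7-C6 stands at 69% of its change in bond order. On average the four forming and breaking bonds stand at 49% of their change in bond order, and the calculation adds a synchronicity of 0.80 at the transition state. The blind forecast that the transition state would be central holds: the saddle point is central.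

What shape has the path as a whole? The path has a single stage, and along the path C6-O1 and N7-C2 change together. Of the stretching of the four forming and breaking bonds in the imaginary mode, C2-O1 makes up 36%, and of the stretching of the four forming and breaking bonds in the imaginary mode, N7-C6 makes up 13%.

What happens to the charges on the two atoms that move? On oxygen the calculation sets O1 with a charge of -0.52 e at the reactant end of the path beside O1 with a charge of -0.61 e at the transition state. On nitrogen it sets N7 with a charge of -0.26 e at the reactant end of the path beside N7 with a charge of -0.38 e at the transition state.

How high, then, is the climb? Here barriers are counted from the minimum at the reactant end of the path; unless something else is named they are given in electronic energy, in the gas phase, at ωB97M-V/def2-TZVP//B3LYP-D3(BJ)/def2-SVP. Between the two ends lies a reaction energy in electronic energy between the minima at the two ends of the path at ωB97M-V/def2-TZVP//B3LYP-D3(BJ)/def2-SVP in the gas phase that comes to 4.4 kcal/mol. The climb to the transition state comes out as a barrier in electronic energy above the minimum at the reactant end of the path at ωB97M-V/def2-TZVP//B3LYP-D3(BJ)/def2-SVP in the gas phase that comes to 97.4 kcal/mol. The blind forecast of 62.0 kcal/mol for the barrier in electronic energy above the minimum at the reactant end of the path at ωB97M-V/def2-TZVP//B3LYP-D3(BJ)/def2-SVP in the gas phase lies 35.4 kcal/mol under the calculated value.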